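Student: What happens to the barrier of this cycloaddition when the methyl group on the diene is exchanged for a fluorine atom?

Tutor: Start with the drawn structures. In the fluoro member the diene is `F[C:7]([CH:2]=[CH2:5])=[CH2:6]` and its partner is the cyclic imide `CN1C(=O)[CH:8]=[CH:3]C1=O`. The methyl member uses `C[C:7]([CH:2]=[CH2:5])=[CH2:6]` with the same imide. The group that varies stands on C7, an inner carbon of the diene. C7 itself takes on no new bond. It is directly joined to C6, and C6 is one of the two diene ends. Two bonds form: C5-C8 closes on one side and C6-C3 closes on the other. The reacting atoms form a ring of six atoms at the transition state, endo in both members. In the product C7 is still an alkene carbon, now doubly bonded to C2, while C2-C5, C6-C7 and C3-C8 have dropped from double to single bonds.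

From the structures alone, a forecaster expected the comparison to rest on how each group tunes the electrons of the diene. The forecaster reasoned that a methyl group would push electron density into the diene and strengthen its interaction with the imide. To the forecaster, fluorine was ambivalent, with lone pairs that could donate and an inductive pull that should matter more here. It reasoned that the fluorinated diene would therefore be the poorer donor. The forecaster expected the methyl member to have the lower barrier, with a gap between the two that should stay small.

Before any energy, a word on conventions: energies are given in electronic energy at ωB97M-V/def2-TZVP//B3LYP-D3(BJ)/def2-SVP in the gas phase, unless something else is named, and a barrier is counted from the separated molecules. On the ordering of the two members, the blind forecast that the methyl member would have the lower barrier holds: the barrier in electronic energy above the separated molecules at ωB97M-V/def2-TZVP//B3LYP-D3(BJ)/def2-SVP in the gas phase for the methyl member, 11.2 kcal/mol, is lower than that for the fluoro member, 13.4 kcal/mol. Put as one difference, the barrier in electronic energy above the separated molecules at ωB97M-V/def2-TZVP//B3LYP-D3(BJ)/def2-SVP in the gas phase of the fluoro member lies 2.2 kcal/mol above that of the methyl member. The blind forecast of 1.5 kcal/mol for the gap by which the methyl member would lie below the other, both barriers taken in electronic energy above the separated molecules at ωB97M-V/def2-TZVP//B3LYP-D3(BJ)/def2-SVP in the gas phase, came out 0.7 kcal/mol too small, which counts as a hit.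

Now the two transition states. For what comes next, by bond order is meant the Wiberg bond order in the IAO basis, by charge the IAO charge, at B3LYP-D3(BJ)/def2-SVP. In the optimised structures, at the transition state of the fluoro member, C6-C3 and C5-C8 are about equally far along, and at the transition state of the methyl member, C6-C3 and C5-C8 are about equally far along. As for where the saddle points lie on the path, the transition state is early in both members. Set side by side, the two members are about the same in the share of its change in bond order that C5-C8 has made, the share of its change in bond order that C6-C3 has made, the charge on C5, the charge on C8 and the charge on C3, all at the transition state.

That leaves C6, the diene end next to the varied group. In the calculation, the charge on C6 at the transition state of the fluoro member, -0.29 e, is more negative than that at the transition state of the methyl member, -0.25 e. For the end of the step, the reaction energy in electronic energy between the separate, relaxed molecules of the two sides at ωB97M-V/def2-TZVP//B3LYP-D3(BJ)/def2-SVP in the gas phase for the fluoro member, -50.2 kcal/mol, is higher than that for the methyl member, -52.2 kcal/mol.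

How does the charge on C6 go with the barrier in this pair?

In this pair the lower barrier in electronic energy above the separated molecules at ωB97M-V/def2-TZVP//B3LYP-D3(BJ)/def2-SVP in the gas phase goes with the less negative charge on C6 at the transition state.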